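Read from `C[C@H:6]1[C:7](=[O:2])[CH2:4][CH:5]=[C:1]1c1cccc(C#N)c1>>C/[CH:6]=[C:1](\c1cccc(C#N)c1)[CH:5]=[CH2:4].[C-:7]#[O+:2]`, the bonds that have to be broken are C6-C7 and C4-C7, and no bond between a new pair of atoms has to be made.

The step drawn here, read from left to right, is a cheletropic loss of carbon monoxide from a cyclic ketone to a diene.

What is the reactant? It is a ketone with five ring atoms: C7, C4, C5, C1 and C6 in that order. C7 bears O2 as its carbonyl oxygen and has C4 and C6 as its two carbon neighbours. C5 and C1 share the one carbon-carbon double bond of the ring.

What sits at the reacting atoms? C6 carries a methyl group and one hydrogen and is drawn as a stereocentre. C4 is a methylene carbon, C5 carries one hydrogen, and C1 carries an aryl ring with a cyano group meta to the point of attachment.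

What are the products? One is carbon monoxide, made up of C7 and O2, drawn with a formal negative charge on C7 and a formal positive charge on O2. The other is an open-chain diene, with C4 as its methylene end and the methyl group on C6.

How do the other bonds change? C6-C1 rises to a double bond, and C5-C4 rises to a double bond. C1-C5 drops to a single bond, and C7-O2 rises to a triple bond. The diene is drawn with the methyl group and the aryl ring cis across C6-C1.

Every barrier here is an electronic energy at B3LYP-D3(BJ)/def2-SVP; every structure stays as optimised in the gas phase; a solvent model changes the energy alone; each barrier stands above the reactant at its lowest located minimum.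

In the gas phase this step's barrier is 53.3 kcal/mol; in a conductor-like polarizable continuum model of acetonitrile it is 55.7 kcal/mol, a shift of +2.4 kcal/mol with the change of medium.

Across the 453 steps counted in this class, the shifts centre on a median of +1.9 kcal/mol, with eight of ten inside +1.0 kcal/mol to +2.4 kcal/mol; this step, itself counted, lies at the upper edge of that span.

With a further step of the class in view, its barrier in the gas phase plus 1.9 kcal/mol stands for the one in the conductor-like model of acetonitrile; the margin on that is 0.9 kcal/mol (so far does the span reach from its median); the margin is on the shift alone, not on how true the continuum model is.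

Taking this step as the case, 53.3 kcal/mol plus 1.9 kcal/mol is 55.2 kcal/mol, and the calculation in the conductor-like model of acetonitrile has 55.7 kcal/mol, and that leaves 0.5 kcal/mol, inside the margin; had nothing been added, 2.4 kcal/mol would lie between the two.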